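`C[S@@:7](=[O:3])[S:1][CH2:2]C1CCCC1`

We begin with the ring at the board: five atoms, H2, O3, S7, S1 and C2, closed through the hydrogen that passes from carbon to oxygen. Here is the step as drawn: `C[S@@:7](=[O:3])[S:1][CH2:2]C1CCCC1>>C[S:7][OH:3].C1CCC([CH:2]=[S:1])C1`. As drawn, from left to right, this step is a syn elimination of a thiosulfinate over five centres, giving a thiocarbonyl compound and a sulfenic acid.

Let us read the left side slowly. S7 carries a methyl group, O3 and S1. S1 is joined to C2, and C2 bears H2, a second hydrogen and the cyclopentyl group. Now the right side. O3 carries the former H2 and stays on S7, which keeps its methyl group. C2 and S1 stand apart as a separate molecule, with the cyclopentyl group on C2. So we mark the changes on the board. One bond forms, H2-O3, and two break, H2-C2 and S1-S7. As drawn, C2-S1 rises to a double bond and S7-O3 drops to a single bond.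

We want to walk this path from the reactant end, and we fix our terms at the board. For the energies, energies are given in electronic energy at B3LYP-D3(BJ)/def2-SVP in the gas phase, unless something else is named, and a barrier is counted from the minimum at the reactant end of the path. For the bonds, the bond orders are of Wiberg's kind, in the IAO basis.

We put our finger on H2, C2, O3 and S1-S7 in the computed path: once 1% of the stretch of the path in which the bonds change lies behind, the electronic energy at B3LYP-D3(BJ)/def2-SVP in the gas phase has come to 2.6 kcal/mol above the minimum at the reactant end of the path; H2-O3 measures 1.93 Å (bond order 0.06), H2-C2 measures 1.11 Å (0.88), S1-S7 measures 2.33 Å (0.69). Where does the transition state lie? The transition state lies at 47% of the stretch of the path in which the bonds change. And how far have the forming and breaking bonds come there, by their bond orders? The three forming and breaking bonds have made 54% of their change in bond order at the transition state, on average: by that measure (under 40% early, over 60% late) it is central; where it lies on the way, in per cent of the stretch, is another measure.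

How high is the saddle point? The calculation gives a 15.8 kcal/mol barrier at B3LYP-D3(BJ)/def2-SVP in the gas phase, in electronic energy, above the minimum at the reactant end of the path. Right beside it stands a 27.1 kcal/mol barrier at ωB97M-V/def2-TZVP//B3LYP-D3(BJ)/def2-SVP in the gas phase, in electronic energy, above the minimum at the reactant end of the path.

Now H2 and its two bonds. Do H2-C2 and H2-O3 change together or one after the other? Along the path H2-C2 and H2-O3 change together. Along the path the bonds change in one stage. And at the transition state, which of the two has come further? At the transition state, H2-C2 and H2-O3 are about equally far along. And S1-S7, at what point of the stretch is it half changed? S1-S7 is half changed at 47% of the stretch of the path in which the bonds change.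

We return to H2, C2, O3 and S1-S7 once more, with the calculation as our guide: once 99% of the stretch of the path in which the bonds change lies behind, the electronic energy at B3LYP-D3(BJ)/def2-SVP in the gas phase has come to 8.0 kcal/mol above the minimum at the reactant end of the path; H2-O3 measures 0.99 Å (bond order 0.79), H2-C2 measures 1.96 Å (0.07), S1-S7 measures 2.93 Å (0.13). The step as a whole carries a 6.5 kcal/mol reaction energy at B3LYP-D3(BJ)/def2-SVP in the gas phase, in electronic energy, between the minima at the two ends of the path. A basis as small as def2-SVP describes oxidised sulfur poorly. This step's reaction energy is better taken from ωB97M-V/def2-TZVP, which on the same geometries gives +15.8 kcal/mol.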